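Student: How high does the barrier come out when this aziridine carboxamide opens up, and how close did a forecast from the structures alone get?

Let us begin with what the forecaster could see. It had the two drawn structures, the reactant `N[C:1](=[O:6])[C@@H:5]1[NH:2][CH2:3]1` and the product `[H]/[N:2]=[CH:5]/[CH2:3][O+:6]=[C-:1]N`, together with the bonds that change, the method and the medium. It saw no energy, no length and no bond order from the calculation. The drawings themselves say a good deal. In the reactant a ring of three atoms, C5, N2 and C3, carries the amide carbon C1 on C5, and O6 is the carbonyl oxygen on C1. In the product O6 is bonded to C3, the three-membered ring is gone, and C1 is drawn with a formal negative charge beside an O6 with a formal positive charge. The bond O6-C3 forms, and both C1-C5 and C3-N2 break.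

From there the forecaster reasoned toward the energy. It judged that the product would hold a carbene-like carbon at C1 and should lie high above the reactant. It thought that opening the small ring and gaining an imine would not pay for this, nor for cleaving an ordinary carbon-carbon single bond. It expected the amino group on C1 and the carbonyl oxygen as an internal nucleophile to help only slightly, so that the barrier should be that of a difficult thermal fragmentation. The forecaster argued that a product so high in energy should bring a late transition state. Both breaking bonds were therefore expected to be strongly stretched there, and C3-N2 was expected to be stretched further than C1-C5 while the oxygen closes in on C3.

Now to the calculation, geometry first. At the saddle point the reacting atoms form a ring of five atoms, and the vibration that carries the molecule across it has a single imaginary frequency of 538i cm-1. The exocyclic bond begins with a C1-C5 distance of 1.51 Å at the reactant end of the path, and the optimised saddle point has a C1-C5 distance of 1.57 Å at the transition state. For this bond, the forecast of 2.10 Å for C1-C5 is 0.53 Å longer than the calculated value. The ring bond begins with a C3-N2 distance of 1.46 Å at the reactant end of the path and arrives at a C3-N2 distance of 2.39 Å at the transition state. The forecast of 2.20 Å for C3-N2 is 0.19 Å shorter than the calculated value. The new contact stands at an O6-C3 distance of 1.83 Å, against an O6-C3 distance of 1.43 Å at the product end of the path.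

How high is the climb? A word on conventions comes in here: what follows is electronic energy at ωB97M-V/def2-TZVP on geometries from B3LYP-D3(BJ)/def2-SVP in the gas phase wherever nothing else is named, with each barrier counted from the minimum at the reactant end of the path. The product end of the path lies at a reaction energy of 38.2 kcal/mol in electronic energy between the minima at the two ends of the path at ωB97M-V/def2-TZVP//B3LYP-D3(BJ)/def2-SVP in the gas phase. Across the three methods, with the saddle point and the minima on both sides kept as optimised at B3LYP-D3(BJ)/def2-SVP, the barrier in electronic energy above the minimum at the reactant end of the path in the gas phase comes to 80.7 kcal/mol at B3LYP-D3(BJ)/def2-SVP, 85.1 kcal/mol at M06-2X/def2-TZVP and 80.3 kcal/mol at ωB97M-V/def2-TZVP. On the height of the saddle point, the blind forecast of 58.0 kcal/mol for the barrier in electronic energy above the minimum at the reactant end of the path at ωB97M-V/def2-TZVP//B3LYP-D3(BJ)/def2-SVP in the gas phase lies 22.3 kcal/mol under the calculated value.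

What remains is how far each bond has come at the saddle point. To fix the terms, bond orders are Wiberg bond orders in the IAO basis and charges are IAO charges, at B3LYP-D3(BJ)/def2-SVP. For the ring bond, C3-N2 has made 73% of its change in bond order at the transition state. For the bond to oxygen, O6-C3 has made 59% of its change in bond order. For the exocyclic bond, C1-C5 has made 12% of its change in bond order. As a comparison of the two breaking bonds, the bond order of C3-N2 at the transition state, 0.29, is smaller than that of C1-C5, 0.83. In sequence, along the path C3-N2 changes before C1-C5, and along the path C1-C5 lags behind O6-C3. As to the overall course, the path runs in two stages through a single transition state, with no minimum between them. The saddle point also shows a synchronicity of 0.63 at the transition state, and on average the three forming and breaking bonds stand at 48% of their change in bond order at the transition state. That brings us to where the saddle point sits on the path: the blind forecast that the transition state would be late does not hold: the transition state is central.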